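In `C[Si](C)(C)C[N+:8]([CH-:5][C:6](C)=[CH2:4])=[CH2:1]>>C[Si](C)(C)C[N:8]1[CH:5]=[C:6](C)[CH2:4][CH2:1]1` the bond to be made is C1-C4, while N8-C1 and C6-C4, both drawn double, each drop to a single bond. The step drawn here, read from left to right, is a 1,5-electrocyclisation of a C-vinyl azomethine ylide. The reactant `[CH2:4]=[C:6](C)[CH-:5][N+:8](=[CH2:1])C[Si](C)(C)C` is an open-chain neutral molecule that carries a formal positive charge on N8 and a formal negative charge on C5. C1 is the methylene end of the carbon-nitrogen double bond, and C4 is the methylene end of the carbon-carbon double bond; the new bond joins these two ends, each of which bears two hydrogens. C5 bears one hydrogen, C6 bears a methyl group, and N8 bears a trimethylsilylmethyl group, with the silicon atom one methylene away from the nitrogen. C5-C6, drawn single in the reactant, rises to a double bond. The formal charges on N8 and C5 are gone on the product side. The product `C[C:6]1=[CH:5][N:8](C[Si](C)(C)C)[CH2:1][CH2:4]1` is a neutral five-membered ring with one nitrogen atom and one carbon-carbon double bond, a cyclic enamine. In it C1 and C4 are saturated methylene carbons, C5 and C6 are the alkene carbons, and N8 is an uncharged amine nitrogen. The class is one in which one molecule becomes another; the two reaction energies told here are taken between the reactant and the product, each at its lowest located minimum, as the product side's energy less the reactant side's; everything here is at B3LYP-D3(BJ)/def2-SVP in the gas phase, the geometries and harmonic frequencies too; 298.15 K, every species an ideal gas at 1 atm. A correction of +1.9 kcal/mol leads from this step's reaction energy of -35.3 kcal/mol in electronic energy to -33.4 kcal/mol in free energy. By itself the entropy term is +0.9 kcal/mol: no molecule is gained or lost, so little free motion is traded for vibration or back; zero-point energy and thermal enthalpy make up the other +1.0 kcal/mol of the correction. Across all classes, over 14,077 computed steps in which one molecule becomes another (none larger than 26 non-hydrogen atoms), the median of the corrections is 0.0 kcal/mol and four in five fall between -1.7 kcal/mol and +2.8 kcal/mol; for any such step of a class not counted here the electronic reaction energy stands as the estimate; margin 2.8 kcal/mol. For the 124 steps counted in this class alone the correction has a median of +2.7 kcal/mol and spans +2.1 kcal/mol to +3.2 kcal/mol in four cases of five; this step's own correction lies under that range. The class's rule gives a further step's reaction energy in free energy as its electronic reaction energy plus 2.7 kcal/mol, give or take 0.6 kcal/mol, that range's farthest reach from its median; a margin here is on the correction alone, not on the reaction energy's own accuracy. Here the rule by the count of molecules leaves -35.3 kcal/mol as it stands, and the calculation gives -33.4 kcal/mol: a gap of 1.9 kcal/mol, inside that rule's margin of 2.8 kcal/mol. Worked with the class's median, -35.3 kcal/mol plus 2.7 kcal/mol comes to -32.6 kcal/mol, 0.8 kcal/mol from the computed -33.4 kcal/mol, outside the class's margin of 0.6 kcal/mol; the nearer estimate is the class's.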